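Let us start at the board with the two molecules as drawn, `Br[C:4]([CH:2]=[CH2:1])=[CH2:9]` and `C/[N:7]=[CH:3]/C1CC1`. The bromine sits on C4, an inner carbon of the diene, and C2 is the other inner carbon. The two ends of the diene are methylene carbons: C9 is bonded to the bromine-bearing C4, and C1 is bonded to C2. On the imine, C3 carries the cyclopropyl group and N7 carries the methyl group.

Now the fork. Either end of the diene can meet C3, and the other end then meets N7. The para arrangement is drawn as `Br[C:4]([CH:2]=[CH2:1])=[CH2:9].C/[N:7]=[CH:3]/C1CC1>>C[N:7]1[CH2:9][C:4](Br)=[CH:2][CH2:1][C@H:3]1C1CC1`, and there C1-C3 and C9-N7 form. The meta arrangement is drawn as `Br[C:4]([CH:2]=[CH2:1])=[CH2:9].C/[N:7]=[CH:3]/C1CC1>>C[N:7]1[CH2:1][CH:2]=[C:4](Br)[CH2:9][C@H:3]1C1CC1`, and there C9-C3 and C1-N7 form. Two bonds form on each path. In both products C2-C4 rises to a double bond, while C1-C2, C4-C9 and C3-N7 each drop to a single bond. Each arrangement comes in an endo and an exo form, which gives four paths. In all four the reacting atoms form a ring of six atoms at the transition state.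

From these structures the forecaster reasoned that the bromine on C4 would act as a weak donor and make C1 the more nucleophilic end of the diene, a premise that is probably mistaken, since a donor on C4 should make C9 the more nucleophilic end. From that premise it reasoned that the electrophilic imine carbon C3 should pair with C1 in the para arrangement. The forecaster argued that a meta path would bring C3 and its cyclopropyl group onto C9 next to the bromine and, on the same premise, would give a poorer electronic match. The forecaster judged that para paths should lie below meta paths. It thought that an imine with no carbonyl-like group would have nothing to reward an endo approach. The forecaster reasoned that the exo form should lie below the endo form within each regiochemistry. The forecaster expected that the exo para path would come lowest, with the endo para path next, then the exo meta path, and the endo meta path highest.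

Unless something else is named, an energy here is an electronic energy at ωB97M-V/def2-TZVP on geometries from B3LYP-D3(BJ)/def2-SVP in the gas phase and a barrier is counted from the separated molecules. The blind forecast that the barriers would rise in the order the exo para path, the endo para path, the exo meta path and the endo meta path does not hold: in rising order of the barrier in electronic energy above the separated molecules at ωB97M-V/def2-TZVP//B3LYP-D3(BJ)/def2-SVP in the gas phase: the exo meta path, 22.4 kcal/mol; the exo para path, 23.6 kcal/mol; the endo meta path, 25.4 kcal/mol; the endo para path, 26.7 kcal/mol.

Put the two exo paths side by side. The exo meta path is favoured over the exo para path, of the paths computed. Across that pair, the barrier in electronic energy above the separated molecules at ωB97M-V/def2-TZVP//B3LYP-D3(BJ)/def2-SVP in the gas phase of the exo meta path lies 1.2 kcal/mol below that of the exo para path. Across the two meta paths, the barrier in electronic energy above the separated molecules at ωB97M-V/def2-TZVP//B3LYP-D3(BJ)/def2-SVP in the gas phase of the exo meta path lies 3.0 kcal/mol below that of the endo meta path. The endo para and exo meta paths differ in both respects, and the barrier in electronic energy above the separated molecules at ωB97M-V/def2-TZVP//B3LYP-D3(BJ)/def2-SVP in the gas phase of the exo meta path lies 4.3 kcal/mol below that of the endo para path.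

We now go to the transition states, and the bond orders are of Wiberg's kind, in the IAO basis, at B3LYP-D3(BJ)/def2-SVP. In the para arrangement the bonds to watch are C1-C3 and C9-N7. C1-C3 stands at 23% of its change in bond order at the transition state of the endo para path, and C9-N7 stands at 60% of its change in bond order. C9-N7 is further along than C1-C3 at the transition state of the endo para path. The transition state of the endo para path is central, with a synchronicity of 0.56 at the transition state of the endo para path.

The same two bonds come up again in the exo form. C1-C3 stands at 18% of its change in bond order at the transition state of the exo para path, and C9-N7 stands at 56% of its change in bond order. At the transition state of the exo para path, C1-C3 is less advanced than C9-N7. The transition state of the exo para path is early, with a synchronicity of 0.49 at the transition state of the exo para path.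

In the meta arrangement the bonds to watch are C9-C3 and C1-N7. C9-C3 stands at 30% of its change in bond order at the transition state of the endo meta path, and C1-N7 stands at 50% of its change in bond order. The transition state of the endo meta path is central, with a synchronicity of 0.75 at the transition state of the endo meta path.

We finish the set of four with the exo form of that arrangement. C9-C3 stands at 19% of its change in bond order at the transition state of the exo meta path, and C1-N7 stands at 54% of its change in bond order. At the transition state of the exo meta path, C9-C3 is less advanced than C1-N7. The transition state of the exo meta path is early, with a synchronicity of 0.52 at the transition state of the exo meta path.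

That leaves the products on the right of the board. In rising order of the reaction energy in electronic energy between the separate, relaxed molecules of the two sides at ωB97M-V/def2-TZVP//B3LYP-D3(BJ)/def2-SVP in the gas phase: the endo meta path, -34.5 kcal/mol, and the exo meta path, -34.5 kcal/mol, and the endo para path, -34.0 kcal/mol, and the exo para path, -34.0 kcal/mol, about the same.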